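`Brc1ccc([S@:4]([S:8][CH3:9])=[O:3])cc1>>[CH2:9]=[S:8].Brc1ccc([S:4][OH:3])cc1`

`Fc1c(F)c(F)c([S@:4]([S:8][CH3:9])=[O:3])c(F)c1F>>[CH2:9]=[S:8].Fc1c(F)c(F)c([S:4][OH:3])c(F)c1F`

As drawn, from left to right, either reaction is a syn elimination of a thiosulfinate over five centres, giving a thiocarbonyl compound and a sulfenic acid.

One group is swapped between the two drawings: the aryl ring on S4, a 4-bromophenyl ring in the 4-bromophenyl member and a pentafluorophenyl ring in the pentafluorophenyl member. Everything else on the left-hand side is shared. In each reactant, S4 carries that ring, O3 and S8, and S8 carries a methyl group: C9 with its three hydrogens, one of them H9.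

Bonds, the same for both members: H9-O3 forms, H9-C9 breaks and S8-S4 breaks. C9-S8 rises to a double bond. O3 stays on S4, drawn double on the left and single on the right.

Note for later on where the swapped group sits: a ring carbon is bonded directly to S4, and S4 is an atom that loses a bond. The group therefore stands on a reacting atom. In the 4-bromophenyl member the ring has one bromine, para to S4, and four hydrogens. In the pentafluorophenyl member all five open ring positions carry fluorine, two of them ortho to S4.

Products: thioformaldehyde, made of C9 and S8 and identical for both members, and a sulfenic acid that keeps the aryl ring on S4, with O3 on S4 and the former H9 on O3.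

Two barriers that lie 1.0 kcal/mol or less apart count as too close to call; the barriers are told in electronic energy, in the gas phase; the zero of both barriers is the reactant at its lowest located minimum; the geometries come from B3LYP-D3(BJ)/def2-SVP for both levels. The barriers at M06-2X/def2-TZVP are 27.8 kcal/mol for the 4-bromophenyl member and 23.9 kcal/mol for the pentafluorophenyl member; the gap is 3.9 kcal/mol, and the lower barrier is the pentafluorophenyl member's. At ωB97M-V/def2-TZVP the barrier is 29.9 kcal/mol for the 4-bromophenyl member and 26.4 kcal/mol for the pentafluorophenyl member, a gap of 3.5 kcal/mol with the pentafluorophenyl member as the lower. The 4-bromophenyl member's barrier moves by +2.1 kcal/mol from M06-2X/def2-TZVP to ωB97M-V/def2-TZVP, the pentafluorophenyl member's by +2.5 kcal/mol; the pentafluorophenyl member's barrier less the 4-bromophenyl member's makes a gap of -3.9 kcal/mol before the change and of -3.5 kcal/mol after, a move of 0.4 kcal/mol. Among 64 counted pairs that 51 reactions of the class form, 2.1 kcal/mol is the median size of a barrier's move and 0.2 kcal/mol that of a gap's; eight of ten gaps move by 0.3 kcal/mol or less; counted over the 35 pairs whose gap is called at M06-2X/def2-TZVP: the same order at ωB97M-V/def2-TZVP in 33, the other order in none, too close to call in 2; this pair is one of those counted. For a further pair of this class, what the gap is at M06-2X/def2-TZVP serves as the estimate at ωB97M-V/def2-TZVP, and 0.3 kcal/mol is what eight of ten keep within; against a gap's 0.2 kcal/mol, a barrier's own median move is 2.1 kcal/mol: twice as much or more; these numbers are on the change of level alone, not on how true either level is. This pair's gap moves by 0.4 kcal/mol, beyond the 0.3 kcal/mol that eight of ten keep; the order of the two holds, with the pentafluorophenyl member the lower at M06-2X/def2-TZVP as at ωB97M-V/def2-TZVP.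

How often such an estimate holds was counted on some computed cases of the class; for further cases it may hold less often.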